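`C[C:6]#[N+:5][S-:3].C[C:2](C)=[CH:7]C=O>>C[C:6]1=[N:5][S:3][C@H:7](C=O)[C:2]1(C)C`

`C[C:6]#[N+:5][S-:3].C[C:2](C)=[CH:7]OC(F)(F)F>>C[C:6]1=[N:5][S:3][C@H:7](OC(F)(F)F)[C:2]1(C)C`

As drawn, from left to right, either reaction is a 1,3-dipolar cycloaddition of a nitrile sulfide to an alkene.

Same in the formyl member and the trifluoromethoxy member: the nitrile sulfide, drawn as a chain of three atoms, C6, N5 and S3, with a methyl group on C6, a formal plus charge on N5 and a formal minus charge on S3. Same too: the alkene's C2, which carries two methyl groups and is double-bonded to C7, and the hydrogen on C7. In each reaction two bonds form: C6-C2 and S3-C7. So the two ends of the chain attach to the two alkene carbons. C6-N5 is triple on the left and double on the right, and C2-C7 drops to a single bond. No bond breaks as drawn.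

The one change is the group on C7. In the formyl member it is a formyl group, joined through its carbon; in the trifluoromethoxy member it is a trifluoromethoxy group, joined through its oxygen. Either way the group sits directly on a reacting atom, the one that gains the new bond to S3. Each product is a neutral five-membered ring. Going round it: C6, N5, S3, C7, C2. C6 keeps its methyl group, C2 its two methyl groups, and C7, now a drawn stereocentre, holds its hydrogen and the varied group.

Gaps of 1.0 kcal/mol or less are left uncalled; the barriers are given in electronic energy, in the gas phase; the geometries come from B3LYP-D3(BJ)/def2-SVP for both levels; the two barriers have the same kind of zero: the separated molecules. The formyl member's barrier stands at 5.8 kcal/mol and the trifluoromethoxy member's at 9.9 kcal/mol at B3LYP-D3(BJ)/def2-SVP; the gap is 4.1 kcal/mol, and the lower barrier is the formyl member's. For the formyl member the barrier at ωB97M-V/def2-TZVP is 11.0 kcal/mol, for the trifluoromethoxy member it is 14.9 kcal/mol: the two lie 3.9 kcal/mol apart, and the formyl member has the lower barrier. The change from B3LYP-D3(BJ)/def2-SVP to ωB97M-V/def2-TZVP moves the formyl member's barrier by +5.2 kcal/mol and the trifluoromethoxy member's by +5.0 kcal/mol: the gap (the trifluoromethoxy member's barrier less the formyl member's) goes from +4.1 kcal/mol to +3.9 kcal/mol and so moves by 0.2 kcal/mol. Over 523 counted pairs, made of 366 reactions of this class, 5.1 kcal/mol is the median size of a barrier's move and 0.4 kcal/mol that of a gap's; eight of ten gaps move by 0.8 kcal/mol or less; 284 of the pairs have a gap that is called at B3LYP-D3(BJ)/def2-SVP: at ωB97M-V/def2-TZVP the order is kept in 243 of these, turned round in none and too close to call in 41; this pair is among those counted. As for a further pair of this class, the gap at ωB97M-V/def2-TZVP is usually found within 0.8 kcal/mol of the gap at B3LYP-D3(BJ)/def2-SVP; the barriers themselves move at least twice as far: 5.1 kcal/mol in the median against 0.4 kcal/mol; none of these numbers says how accurate either level is. The gap of this pair moves by 0.2 kcal/mol, which lies within the 0.8 kcal/mol that covers eight cases of ten; and the order stands: the lower barrier is the formyl member's at B3LYP-D3(BJ)/def2-SVP and at ωB97M-V/def2-TZVP.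

How often such an estimate holds was counted on some computed cases of the class; for further cases it may hold less often.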